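`[CH2:2]=[O+:3][O-:9].C1CC1[CH:4]=[CH2:8]>>C1CC1[C@H:4]1[O:9][O:3][CH2:2][CH2:8]1`

`[CH2:2]=[O+:3][O-:9].CSc1ccc([CH:4]=[CH2:8])cc1>>CSc1ccc([C@@H:4]2[O:9][O:3][CH2:2][CH2:8]2)cc1`

Taken from left to right as drawn, the one reaction is a 1,3-dipolar cycloaddition of a carbonyl oxide to an alkene and so is the other.

One change separates the two structures: the group on C4, a cyclopropyl ring in the cyclopropyl member, a 4-(methylthio)phenyl ring in the 4-(methylthio)phenyl member. Left-hand side in each: two separate molecules. The carbonyl oxide has C2 doubly bonded to O3, with the plus charge on O3 and the minus charge on O9, which is singly bonded to O3. Its partner is a terminal alkene, C4 doubly bonded to the methylene end C8. Right-hand side in each: one neutral molecule, built on a five-membered ring with two oxygens side by side. Going round that ring: C4, O9, O3, C2, C8, back to C4. New bonds, for both members: C2-C8 forms, O9-C4 forms. C2-O3 drops to a single bond, and C8-C4 drops to a single bond. The two formal charges are gone. Now the group. It sits directly on C4, an atom whose bonds change, on both sides of the arrow: on the alkene carbon at left, on the ring carbon next to O9 and C8 at right. In the 4-(methylthio)phenyl member the sulfur stands further off, para to the ring carbon attached to C4.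

The structures of reactants and products were optimised once, in the gas phase, and both media use them; the reaction energies compared are electronic ones, from the single level B3LYP-D3(BJ)/def2-SVP; which member has the lower, that is the more negative, reaction energy is said only for differences above 1.0 kcal/mol; one definition serves both members: right-hand side less left-hand side, taken between the separate, relaxed molecules of the two sides. In the gas phase the cyclopropyl member shows a reaction energy of -69.2 kcal/mol, the 4-(methylthio)phenyl member one of -65.5 kcal/mol; the difference comes to 3.7 kcal/mol, and the lower value belongs to the cyclopropyl member. The reaction energies in a conductor-like polarizable continuum model of toluene are -66.5 kcal/mol (the cyclopropyl member) and -63.0 kcal/mol (the 4-(methylthio)phenyl member): a difference of 3.5 kcal/mol, and the cyclopropyl member lies lower. The difference, the 4-(methylthio)phenyl member's reaction energy less the cyclopropyl member's, is what a formal exchange would cost or give: the 4-(methylthio)phenyl member's reaction forwards together with the cyclopropyl member's backwards. The cyclopropyl member's reaction energy shifts by +2.7 kcal/mol between the gas phase and the conductor-like model of toluene; the 4-(methylthio)phenyl member's shifts by +2.5 kcal/mol; the difference between the two changes by 0.2 kcal/mol, from +3.7 kcal/mol to +3.5 kcal/mol. Within the class (196 counted pairs from 175 reactions), one reaction energy shifts by 2.3 kcal/mol and a pair's difference by 0.3 kcal/mol (median sizes); in eight pairs out of ten the difference changes by 0.6 kcal/mol at most; a lower member is named in the gas phase in 136 pairs; in the conductor-like model of toluene that member stays lower in 130, gives way in none, and the call is too close in 6; this pair was itself counted. Given a further pair from this class, take the difference as it stands in the gas phase and use that value in the conductor-like model of toluene: eight pairs out of ten stay within 0.6 kcal/mol; of the 136 ranked pairs the ranking survives in 130; the 0.3 kcal/mol of a difference compares with 2.3 kcal/mol for a reaction energy on its own: at least double; whether the continuum model is right in itself, these counts do not say. In this pair the difference changes by 0.2 kcal/mol, within the rule's 0.6 kcal/mol; the ranking is the same both times: the cyclopropyl member lies lower in the gas phase and in the conductor-like model of toluene.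

How often such an estimate holds was counted on some computed cases of the class; for further cases it may hold less often.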